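`C[C:4](C)=[C:6]=O.COC[C:9]#[CH:1]>>COC[C:9]1=[CH:1][C:6](=O)[C:4]1(C)C`

`C[C:4](C)=[C:6]=O.C[C:9]#[CH:1]>>C[C:4]1(C)[C:6](=O)[CH:1]=[C:9]1C`

Taken from left to right as drawn, the one reaction is a [2+2] cycloaddition of a ketene with an alkyne to a cyclobutenone and so is the other.

The left-hand sides of the methoxymethyl member and the methyl member hold one and the same ketene, `C[C:4](C)=[C:6]=O`, in which C4 carries two methyl groups and is doubly bonded to C6, and C6 is doubly bonded to oxygen. Its partner in each case is a terminal alkyne with the triple bond C1-C9, where C1 bears hydrogen: `[CH:1]#[C:9]COC` in the methoxymethyl member, `[CH:1]#[C:9]C` in the methyl member. The right-hand side holds a single molecule, `COC[C:9]1=[CH:1][C:6](=O)[C:4]1(C)C` in the methoxymethyl member and `C[C:9]1=[CH:1][C:6](=O)[C:4]1(C)C` in the methyl member. Each of these molecules contains a four-membered ring. The ring atoms are C4, C6, C1 and C9, and two bonds absent on the left-hand side close the ring: C4-C9 forms and C6-C1 forms. C4-C6 drops to a single bond, and C1-C9, a triple bond on the left-hand side, is a double bond on the right-hand side. No pair of atoms bonded on the left-hand side is parted on the right-hand side. The one group changed is the group on C9: a methoxymethyl group in the methoxymethyl member, a methyl group in the methyl member. It stands on the alkyne carbon C9 on the left-hand side and on the ring carbon C9 on the right-hand side, and thus directly on an atom whose bonds change. The methoxymethyl group binds C9 through its methylene carbon, which carries the methoxy oxygen.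

One definition serves both members: right-hand side less left-hand side, taken between the separate, relaxed molecules of the two sides; the reaction energies compared are electronic ones, for the gas phase; lower means more negative or less positive, and a lower member is named only where the two differ by more than 1.0 kcal/mol; structures are not part of the comparison: reactants and products are those optimised at B3LYP-D3(BJ)/def2-SVP for both levels. At B3LYP-D3(BJ)/def2-SVP, -47.9 kcal/mol is computed as the reaction energy of the methoxymethyl member, -46.4 kcal/mol as that of the methyl member, so that the methoxymethyl member lies 1.5 kcal/mol lower. At ωB97M-V/def2-TZVP the methoxymethyl member shows a reaction energy of -45.4 kcal/mol, the methyl member one of -44.5 kcal/mol; with a difference of 0.9 kcal/mol no lower member is named. The difference, the methyl member's reaction energy less the methoxymethyl member's, is what a formal exchange would cost or give: the methyl member's reaction forwards together with the methoxymethyl member's backwards. The step from B3LYP-D3(BJ)/def2-SVP to ωB97M-V/def2-TZVP changes the reaction energy of the methoxymethyl member by +2.5 kcal/mol and that of the methyl member by +1.9 kcal/mol: the difference goes from +1.5 kcal/mol to +0.9 kcal/mol, a change of 0.6 kcal/mol. In this class, where 63 pairs of 55 reactions are counted, a reaction energy shifts by 2.0 kcal/mol in the median, a difference by 0.8 kcal/mol (sizes only); eight in ten differences change by 2.1 kcal/mol at most; of 57 pairs with a lower member at B3LYP-D3(BJ)/def2-SVP, that member is still the lower at ωB97M-V/def2-TZVP in 52, the other one in none, and the call is too close in 5; that count includes this pair. In the case of one more pair from this class, take the difference as it stands at B3LYP-D3(BJ)/def2-SVP and use that value at ωB97M-V/def2-TZVP: eight pairs out of ten stay within 2.1 kcal/mol; of the 57 ranked pairs the ranking survives in 52; the 0.8 kcal/mol of a difference compares with 2.0 kcal/mol for a reaction energy on its own: at least double; the 2.1 kcal/mol reflects how the differences scatter, not how accurate either level is. The rule, applied to this pair, misses by 0.6 kcal/mol, within the 2.1 kcal/mol allowed; and a ranking is possible at B3LYP-D3(BJ)/def2-SVP (the methoxymethyl member lower) but not at ωB97M-V/def2-TZVP.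

How often such an estimate holds was counted on some computed cases of the class; for further cases it may hold less often.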